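What does this molecule look like on each side of the reaction `C1COC(/[C:2](=[CH:1]\COC[CH:3]=[CH2:4])[CH:6]=[CH2:5])O1>>C1COC([C:2]2=[CH:6][CH2:5][CH2:4][C@H:3]3COC[C@H:1]32)O1`, and which bonds are new?

Start with the groups at the reacting atoms. C2 carries a five-membered ring with two oxygen atoms, attached through the ring carbon that lies between those oxygens. C1 and C3 each carry one hydrogen and one methylene group, and those two methylene groups are joined through an ether oxygen, a tether of three atoms linking C1 to C3. C6 carries one hydrogen, and C4 and C5 are methylene ends. As drawn, from left to right, this step is an intramolecular Diels-Alder reaction. The reactant is an open chain with three carbon-carbon double bonds: C1-C2 and C6-C5 are joined through the single bond C2-C6, and C3-C4 stands at the other end of the tether. On the product side, C1-C3 and C5-C4 are the two new bonds. C1-C2, C6-C5 and C3-C4 each drop to a single bond, and C2-C6 rises to a double bond. The product holds a six-membered carbon ring made of C1, C2, C6, C5, C4 and C3. The tether closes a second ring on C1-C3, a five-membered one containing the ether oxygen, and the two rings share that bond.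

Each reaction energy is taken between the reactant and the product, each at its lowest located minimum; both levels are run on one set of geometries, from B3LYP-D3(BJ)/def2-SVP; the energies are electronic, in the gas phase. This step's reaction energy reads -41.2 kcal/mol at B3LYP-D3(BJ)/def2-SVP and -35.9 kcal/mol at B3LYP-D3(BJ)/def2-TZVP, a shift of +5.3 kcal/mol. In this class, with 360 steps counted, the same change of level shifts the reaction energy by +6.1 kcal/mol in the median, by +5.0 kcal/mol to +7.9 kcal/mol in eight of ten; this step, one of those counted, lies inside that span. For a further step in this class, its reaction energy at B3LYP-D3(BJ)/def2-SVP plus 6.1 kcal/mol stands for the one at B3LYP-D3(BJ)/def2-TZVP, allowing 1.8 kcal/mol (how far that span reaches from its median); it is the shift's spread that the margin measures: how near either level comes to the true value is another matter. For this step the rule yields -41.2 kcal/mol plus 6.1 kcal/mol, that is -35.1 kcal/mol; at B3LYP-D3(BJ)/def2-TZVP the calculation gives -35.9 kcal/mol; the difference, 0.8 kcal/mol, is inside the margin.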